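Two cyano groups sit on one alkene carbon, and a methyl group sits on each of the carbon and the nitrogen of the other partner in `C/[CH:8]=[N+:6](/C)[O-:7].N#C[C:1](C#N)=[CH2:9]>>C[C@@H:8]1[N:6](C)[O:7][CH2:9][C:1]1(C#N)C#N`. Start with the left-hand partner, `C/[CH:8]=[N+:6](/C)[O-:7]`. C8 carries one methyl group and one hydrogen and is doubly bonded to N6. N6 carries the second methyl group and the oxygen O7; as drawn, N6 bears a formal plus charge and O7 a formal minus charge. So the reacting part of this partner is a chain of three atoms: C8, N6 and O7. The right-hand partner, `N#C[C:1](C#N)=[CH2:9]`, is an alkene. C1 carries both cyano groups, C9 is a methylene end with two hydrogens, and a double bond joins the two carbons.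

What does the product say about which end goes where? In `C[C@@H:8]1[N:6](C)[O:7][CH2:9][C:1]1(C#N)C#N` the ring has five atoms: C8, N6, O7, C9 and C1. C1 is bonded to C8 and C9 is bonded to O7. So the carbon with the two cyano groups ends up next to the carbon with the methyl group, and the methylene end ends up on oxygen. The nitrogen-oxygen link stays in place, now inside the ring, with the methyl group still on N6. C1 ends up with four carbon neighbours, two of them the cyano carbons. C8 ends up as a stereocentre with a hydrogen, a methyl group, N6 and C1 on it. The double bonds of both partners are gone from the product as drawn, and so are both formal charges.

Each number in a solvent rests on single points at the gas-phase geometries, in electronic energy at B3LYP-D3(BJ)/def2-SVP, and is set against the gas phase; the barrier is counted from the complex of the two partners; up to 0.5 kcal/mol counts as about the same. The calculation gives this step a barrier of 8.8 kcal/mol in the gas phase. The conductor-like model lowers the barrier by 3.6 kcal/mol in acetonitrile and lowers it by 1.9 kcal/mol in toluene. C8 and C1 are one pair of atoms that meet in this step. SMD lowers the barrier by 4.5 kcal/mol in acetonitrile and lowers it by 2.0 kcal/mol in toluene. O7 and C9 are the other pair. The two continuum models part most for acetonitrile: SMD gives a barrier 0.9 kcal/mol lower than the conductor-like model. Charges are IAO charges. The labelled atoms as drawn are C8, N6 and O7 in the chain of three and C1 and C9 in the alkene; at them C8-C1 and O7-C9 form, C8-N6 drops to a single bond and C1-C9 drops to a single bond. Signs aside, the labelled atoms bear 0.22 e less charge at the transition state than at the reactant end of the path. In every 100 steps computed alike whose labelled atoms bear over 0.10 e less charge, signs aside, at the transition state, acetonitrile in the conductor-like model lowers the barrier in 31, raises it in 33 and leaves it about the same in 36: this step belongs to the 31 with the lower barrier; in SMD acetonitrile lowers this step's barrier.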